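`FC(F)(F)[C:3]1=[C:9](C(F)(F)F)[C@@:4]2(C3CC3)O[C@@H:8]1[CH:1]=[CH:5]2`

Two trifluoromethyl groups stand on the reacting alkene carbons of this bicycle, one on C3 and one on C9. The bridgehead C4, bonded to C9, carries a cyclopropyl ring, and the bridgehead C8, bonded to C3, carries a hydrogen. Both bridgeheads also hold the oxygen bridge and the second alkene, with C5 on C4 and C1 on C8. The reaction as drawn is `FC(F)(F)[C:3]1=[C:9](C(F)(F)F)[C@@:4]2(C3CC3)O[C@@H:8]1[CH:1]=[CH:5]2>>FC(F)(F)[C:3]#[C:9]C(F)(F)F.C1CC1[c:4]1o[cH:8][cH:1][cH:5]1`.

As drawn, from left to right, this step is a retro-Diels-Alder loss of an alkyne from a 7-oxanorbornadiene to a furan.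

Two bonds break in the drawing, C4-C9 and C8-C3. That leaves the alkyne on one side, with C3-C9 drawn triple, and on the other a five-membered ring holding C4, C5, C1, C8 and the oxygen. In that ring C4-C5 rises to a double bond, C1-C8 rises to a double bond, and C5-C1 drops to a single bond. The cyclopropyl ring is drawn unchanged on C4 on both sides.

The saddle point and the minima on both sides were optimised at B3LYP-D3(BJ)/def2-SVP in the gas phase; each of the other levels taken up below is a single point on those geometries. How high does the saddle point stand over the reactant at each level? Where do the two ends of the step lie relative to each other? And how far does each barrier differ from the one at the level of the geometry?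

Unless something else is named, an energy here is an electronic energy at B3LYP-D3(BJ)/def2-SVP in the gas phase, and a barrier is counted from the reactant at its lowest located minimum. For the saddle point the calculation arrives at a 31.1 kcal/mol barrier in electronic energy above the reactant at its lowest located minimum at B3LYP-D3(BJ)/def2-SVP in the gas phase. A first single point on the same geometries returns a 30.6 kcal/mol barrier in electronic energy above the reactant at its lowest located minimum at B3LYP/def2-SVP//B3LYP-D3(BJ)/def2-SVP in the gas phase. A second single point yields a 31.3 kcal/mol barrier in electronic energy above the reactant at its lowest located minimum at B3LYP/6-31G(d)//B3LYP-D3(BJ)/def2-SVP in the gas phase. A third comes to a 35.8 kcal/mol barrier in electronic energy above the reactant at its lowest located minimum at M06-2X/6-31G(d)//B3LYP-D3(BJ)/def2-SVP in the gas phase. The fourth supplies a 37.3 kcal/mol barrier in electronic energy above the reactant at its lowest located minimum at ωB97M-V/def2-TZVP//B3LYP-D3(BJ)/def2-SVP in the gas phase.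

Now the two ends of the step, the bicycle on one side and the alkyne with the furan on the other. The optimisation level itself gives a reaction energy of 24.7 kcal/mol in electronic energy between the separate, relaxed molecules of the two sides at B3LYP-D3(BJ)/def2-SVP in the gas phase. From the first single point comes a reaction energy of 14.3 kcal/mol in electronic energy between the separate, relaxed molecules of the two sides at B3LYP/def2-SVP//B3LYP-D3(BJ)/def2-SVP in the gas phase. The second returns a reaction energy of 15.6 kcal/mol in electronic energy between the separate, relaxed molecules of the two sides at B3LYP/6-31G(d)//B3LYP-D3(BJ)/def2-SVP in the gas phase. The third yields a reaction energy of 28.1 kcal/mol in electronic energy between the separate, relaxed molecules of the two sides at M06-2X/6-31G(d)//B3LYP-D3(BJ)/def2-SVP in the gas phase. The fourth comes to a reaction energy of 27.0 kcal/mol in electronic energy between the separate, relaxed molecules of the two sides at ωB97M-V/def2-TZVP//B3LYP-D3(BJ)/def2-SVP in the gas phase.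

That leaves the barriers, set one at a time against the level of the geometry, in the same order. For the first single point, going from B3LYP-D3(BJ)/def2-SVP to B3LYP/def2-SVP//B3LYP-D3(BJ)/def2-SVP, in electronic energy in the gas phase, moves the barrier, counted from the reactant at its lowest located minimum, by 0.5 kcal/mol, which counts as about the same. For the second, going from B3LYP-D3(BJ)/def2-SVP to B3LYP/6-31G(d)//B3LYP-D3(BJ)/def2-SVP, in electronic energy in the gas phase, moves the barrier, counted from the reactant at its lowest located minimum, by 0.2 kcal/mol, which counts as about the same. With the third, going from B3LYP-D3(BJ)/def2-SVP to M06-2X/6-31G(d)//B3LYP-D3(BJ)/def2-SVP, in electronic energy in the gas phase, raises the barrier, counted from the reactant at its lowest located minimum, by 4.7 kcal/mol. With the fourth, going from B3LYP-D3(BJ)/def2-SVP to ωB97M-V/def2-TZVP//B3LYP-D3(BJ)/def2-SVP, in electronic energy in the gas phase, raises the barrier, counted from the reactant at its lowest located minimum, by 6.2 kcal/mol.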